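`FC(F)(F)[C:7]#[CH:8].C[S:1][OH:2]>>C[S@@:1](/[CH:8]=[CH:7]/C(F)(F)F)=[O:2]`

`CC(=O)c1ccc([C:7]#[CH:8])cc1.C[S:1][OH:2]>>CC(=O)c1ccc(/[CH:7]=[CH:8]/[S@@:1](C)=[O:2])cc1`

The two reactions shown share their class: either one, taken from left to right as drawn, is a syn addition of a sulfenic acid to an alkyne over five centres, giving the vinyl sulfoxide.

The trifluoromethyl member and the 4-acetylphenyl member share one partner on the left-hand side, the sulfenic acid, whose S1 carries a methyl group and O2, with H2 on O2. The other partner in each is a terminal alkyne: C7 and C8 are joined by a triple bond, C8 bears a hydrogen, and C7 bears the group that varies. The right-hand side of each member is a single molecule, a vinyl sulfoxide. It has two bonds that the left-hand side lacks, C7-H2 and C8-S1, and the O2-H2 bond is gone. C7-C8, triple on the left-hand side, is drawn double on the right-hand side; the sulfur-oxygen bond, single on the left-hand side, is also drawn double there. The one group that is changed is a trifluoromethyl group in one member and a 4-acetylphenyl group in the other. On both sides it sits directly on C7, an atom whose bonds change, and next to C8. In the 4-acetylphenyl group a ring carbon is bonded to C7, and the acetyl unit stands further off, at the opposite ring position.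

Right-hand side less left-hand side, taken between the separate, relaxed molecules of the two sides: that is either member's reaction energy; neither the kind of energy nor the medium changes: each number is an electronic reaction energy in the gas phase; lower means more negative or less positive, and a lower member is named only where the two differ by more than 1.0 kcal/mol; the structures of reactants and products were optimised once, at B3LYP-D3(BJ)/def2-SVP, and both levels use them. At B3LYP/def2-SVP the reaction energy of the trifluoromethyl member is -27.2 kcal/mol and that of the 4-acetylphenyl member -20.8 kcal/mol; the trifluoromethyl member's reaction energy is the lower of the two, by 6.4 kcal/mol. The trifluoromethyl member's reaction energy at B3LYP-D3(BJ)/def2-SVP amounts to -32.3 kcal/mol, the 4-acetylphenyl member's to -26.6 kcal/mol; the trifluoromethyl member's reaction energy is the lower of the two, by 5.7 kcal/mol. The difference, the 4-acetylphenyl member's reaction energy less the trifluoromethyl member's, is itself a reaction energy: that of a formal exchange, the 4-acetylphenyl member's reaction run forwards and the trifluoromethyl member's run backwards. The shifts from B3LYP/def2-SVP to B3LYP-D3(BJ)/def2-SVP are -5.1 kcal/mol (the trifluoromethyl member) and -5.8 kcal/mol (the 4-acetylphenyl member); with its sign, the difference is +6.4 kcal/mol before and +5.7 kcal/mol after the change, 0.7 kcal/mol apart. For 279 counted pairs from 200 reactions of the class, the median sizes are 6.6 kcal/mol for the shift of a reaction energy and 0.4 kcal/mol for the change of a difference; in eight pairs out of ten the change stays at 0.9 kcal/mol or less; ranking is possible at B3LYP/def2-SVP for 184 pairs: at B3LYP-D3(BJ)/def2-SVP the ranking comes out the same in 170, opposite in none, too close to call in 14; the pairs counted for the class include this pair. Looking ahead to the next pair of this class, estimate the difference at B3LYP-D3(BJ)/def2-SVP by the one at B3LYP/def2-SVP; eight times out of ten the two lie within 0.9 kcal/mol; the lower member stays the lower in 170 of 184 pairs that can be ranked; a difference changes by 0.4 kcal/mol in the median, a reaction energy on its own shifts by 6.6 kcal/mol: at least twice as much; the accuracy of either level is not what these counts test. This pair: a change of 0.7 kcal/mol in the difference, within the 0.9 kcal/mol that covers eight pairs in ten; the trifluoromethyl member stays the lower member, at B3LYP/def2-SVP and at B3LYP-D3(BJ)/def2-SVP.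

How often such an estimate holds was counted on some computed cases of the class; for further cases it may hold less often.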